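`N#Cc1cccc(/[CH:8]=[CH:2]\[CH:1]=[CH:6]/[CH:7]=[CH2:3])c1`

The chain of six carbon atoms C8, C2, C1, C6, C7, C3 carries one substituent: C8 bears an aryl ring, and that ring has a cyano group meta to the point of attachment. C3, at the other end of the chain, is a methylene end with no substituent. The step as drawn is `N#Cc1cccc(/[CH:8]=[CH:2]\[CH:1]=[CH:6]/[CH:7]=[CH2:3])c1>>N#Cc1cccc([C@@H:8]2[CH2:3][CH:7]=[CH:6][CH:1]=[CH:2]2)c1`. The double bond between C1 and C6 is drawn cis, and the chain holds three double bonds in alternation with two single bonds. In the drawing, C3-C8 forms and no bond breaks. C7-C6 and C1-C2 rise to double bonds, while C3-C7, C6-C1 and C2-C8 drop to single bonds. The drawn product holds a ring of six carbon atoms. Its carbon C8 is a stereocentre that bears the aryl ring, one hydrogen, C2 and C3.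

As drawn, from left to right, this step is a 6 pi electrocyclic ring closure.

The forecaster reasoned that the shift of the pi bonds would go along with the making of the new bond, and it concluded that the path would run in a single stage. The forecaster judged that the new bond would still be far from complete at the transition state while the conjugation would have shifted appreciably, and it concluded that this transition state would be central. The forecaster reasoned that the aryl ring would lose part of its conjugation with the chain on the way to a tetrahedral C8, and it expected a barrier slightly above that of the unsubstituted triene.

Charges are IAO charges and bond orders are Wiberg bond orders in the IAO basis. For the numbers that follow, unless the sentence names something else, read every energy as electronic energy at B3LYP-D3(BJ)/def2-SVP in the gas phase and every barrier as measured from the minimum at the reactant end of the path.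

Where does the transition state lie? The transition state comes at 39% of the stretch of the path in which the bonds change. The bond to read there is C3-C8, and at 39% of the stretch of the path in which the bonds change, the electronic energy at B3LYP-D3(BJ)/def2-SVP in the gas phase is 23.8 kcal/mol above the minimum at the reactant end of the path, with C3-C8 at 2.33 Å (bond order 0.39). On the place of the saddle point, the blind forecast that the transition state would be central does not hold: at the transition state the forming bond stands at 38% of its change in bond order; under 40% counts as early and over 60% as late, so it is early; the per cent of the stretch measures something else, the place on the way. For C3-C8 itself, C3-C8 is half changed at 47% of the stretch of the path in which the bonds change.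

How high is the barrier? With the energy of the same geometries taken at the second level, the calculation gives a barrier that comes to 25.8 kcal/mol above the minimum at the reactant end of the path, in electronic energy at ωB97M-V/def2-TZVP//B3LYP-D3(BJ)/def2-SVP in the gas phase. The path's own profile has a barrier that comes to 23.8 kcal/mol above the minimum at the reactant end of the path, in electronic energy at B3LYP-D3(BJ)/def2-SVP in the gas phase. The blind forecast of 30.0 kcal/mol for the barrier in electronic energy above the minimum at the reactant end of the path at B3LYP-D3(BJ)/def2-SVP in the gas phase came out 6.2 kcal/mol too high.

Then, for C3-C8 again, at 96% of the stretch of the path in which the bonds change, the electronic energy at B3LYP-D3(BJ)/def2-SVP in the gas phase is 5.5 kcal/mol below the minimum at the reactant end of the path, with C3-C8 at 1.74 Å (bond order 0.92). From the point at 96% of that stretch the energy has 14.8 kcal/mol yet to fall to the minimum at the product end of the path. The step has a reaction energy that comes to -20.3 kcal/mol between the minima at the two ends of the path, in electronic energy at B3LYP-D3(BJ)/def2-SVP in the gas phase. The blind forecast that the path would run in one stage holds: the path has a single stage.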